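`C1CCN(/[C:4](=[CH:9]/[CH:7]=[CH2:8])[CH:2]=[CH2:5])C1`

A: One bond has to be made, C8-C5, between the two methylene ends of `C1CCN(/[C:4](=[CH:9]/[CH:7]=[CH2:8])[CH:2]=[CH2:5])C1`. Nothing is broken outright. Three double bonds are given up as drawn: C8-C7 drops to a single bond, C9-C4 drops to a single bond, and C2-C5 drops to a single bond.

B: And the double bonds of the product?

A: C7-C9 rises to a double bond, and C4-C2 rises to a double bond. The result is `C1CCN([C:4]2=[CH:2][CH2:5][CH2:8][CH:7]=[CH:9]2)C1`, a six-membered carbon ring carrying two double bonds, with the pyrrolidine nitrogen still attached to C4.

B: So C4 is the branching carbon: it holds the nitrogen, the vinyl group of C2 and C5, and the chain through C9 and C7 to C8. Where were the structures optimised?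

A: The saddle point and the minima on both sides were optimised at B3LYP-D3(BJ)/def2-SVP. Every other level is a single point on those structures.

B: Then I have questions. How high is the barrier at the level of the geometries? What do the other levels give for the same saddle point? And what does each give for the reaction energy?

A: The convention comes before any energy: what follows is electronic energy at B3LYP-D3(BJ)/def2-SVP in the gas phase wherever nothing else is named, with each barrier counted from the reactant at its lowest located minimum.

B: Good. The barriers, then, one level after another.

A: For the closure, keeping the structures of the saddle point and of the minima on both sides as B3LYP-D3(BJ)/def2-SVP gave them, the barrier in electronic energy above the reactant at its lowest located minimum in the gas phase is 25.3 kcal/mol at B3LYP-D3(BJ)/def2-SVP, 25.6 kcal/mol at B3LYP-D3(BJ)/6-31G(d), 26.5 kcal/mol at B3LYP-D3(BJ)/def2-TZVP, 28.6 kcal/mol at ωB97M-V/def2-TZVP, 28.5 kcal/mol at ωB97X-D/6-311+G(d,p) and 28.8 kcal/mol at ωB97X-D/def2-TZVP.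

B: Now the two sides of the reaction, starting with the level of the geometries.

A: There the ring closure comes with a -18.2 kcal/mol reaction energy in electronic energy between the separate, relaxed molecules of the two sides at B3LYP-D3(BJ)/def2-SVP in the gas phase. The next level has a -17.9 kcal/mol reaction energy in electronic energy between the separate, relaxed molecules of the two sides at B3LYP-D3(BJ)/6-31G(d)//B3LYP-D3(BJ)/def2-SVP in the gas phase. The third gives a -15.0 kcal/mol reaction energy in electronic energy between the separate, relaxed molecules of the two sides at B3LYP-D3(BJ)/def2-TZVP//B3LYP-D3(BJ)/def2-SVP in the gas phase.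

B: And the remaining three?

A: In the same order as for the barriers, the calculation finds a -20.1 kcal/mol reaction energy in electronic energy between the separate, relaxed molecules of the two sides at ωB97M-V/def2-TZVP//B3LYP-D3(BJ)/def2-SVP in the gas phase. After that stands a -20.1 kcal/mol reaction energy in electronic energy between the separate, relaxed molecules of the two sides at ωB97X-D/6-311+G(d,p)//B3LYP-D3(BJ)/def2-SVP in the gas phase. The list closes with a -19.7 kcal/mol reaction energy in electronic energy between the separate, relaxed molecules of the two sides at ωB97X-D/def2-TZVP//B3LYP-D3(BJ)/def2-SVP in the gas phase.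

B: Back to the barrier. How does each level stand against the level of the geometries?

A: Taking them in the same order, in electronic energy in the gas phase, the change from B3LYP-D3(BJ)/def2-SVP to B3LYP-D3(BJ)/6-31G(d)//B3LYP-D3(BJ)/def2-SVP moves the barrier, counted from the reactant at its lowest located minimum, by 0.3 kcal/mol, which counts as about the same. Next, in electronic energy in the gas phase, the change from B3LYP-D3(BJ)/def2-SVP to B3LYP-D3(BJ)/def2-TZVP//B3LYP-D3(BJ)/def2-SVP raises the barrier, counted from the reactant at its lowest located minimum, by 1.1 kcal/mol.

B: Go on.

A: For the fourth level, in electronic energy in the gas phase, the change from B3LYP-D3(BJ)/def2-SVP to ωB97M-V/def2-TZVP//B3LYP-D3(BJ)/def2-SVP raises the barrier, counted from the reactant at its lowest located minimum, by 3.3 kcal/mol. Then, in electronic energy in the gas phase, the change from B3LYP-D3(BJ)/def2-SVP to ωB97X-D/6-311+G(d,p)//B3LYP-D3(BJ)/def2-SVP raises the barrier, counted from the reactant at its lowest located minimum, by 3.1 kcal/mol.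

B: One is left.

A: Finally, in electronic energy in the gas phase, the change from B3LYP-D3(BJ)/def2-SVP to ωB97X-D/def2-TZVP//B3LYP-D3(BJ)/def2-SVP raises the barrier, counted from the reactant at its lowest located minimum, by 3.5 kcal/mol.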